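A: How high is the barrier for this turn?

B: Begin with the drawing, which holds all the labels we need. `C[C@]1(C[C@H]([C@@H](C1)c1ccc(cc1F)F)C(=O)N1CCC([c:5]2[n:6](-[c:2]3[cH:4]c(cc[c:9]3[Cl:8])Cl)[n:1]c(C)c2)[CH2:3]C1)N(C)C` The structures and energies were produced by a neural network potential named OrbMol v2. A benzene ring carrying chlorines sits on N6 of a pyrazole, and N6-C2 is the bond that moves. What happens here is a rotation about the bond between two aromatic rings, by way of the flat form.

A: What else hangs on these rings?

B: The pyrazole bears a methyl group on the carbon bonded to N1, and a piperidine ring on C5. The piperidine nitrogen carries an amide carbonyl, which leads on to a cyclopentane ring with a methyl group, a dimethylamino group and a difluorophenyl ring. The benzene ring holds Cl8 on C9 and a further chlorine on the carbon bonded to C4.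

A: Which atoms flank the moving bond?

B: Next to the axis, N1 is bare, C5 bears a branched alkyl carbon, C4 bears a hydrogen and C9 bears a chlorine. Going through the plane brings C5 past C4 and N1 past C9.

A: Give me the forecast first, before any result.

B: The forecaster began with the flanks and found them quite unequal, with a saturated piperidine ring on one side of the pyrazole and a bare nitrogen on the other, while the other chlorine sat too far out to matter. The rings were expected to start strongly twisted, turned well away from coplanarity to keep the chlorine from the piperidine group, though some conjugation across N6-C2 was thought to hold them short of a right angle. The forecaster judged this flat passage the easier of the two, as it paired large with small. The piperidine carbon met H4, and H3 could turn aside, leaving moderate crowding and some angle splaying. Cl8 met the lone pair of N1, which cost little steric strain but added electrostatic repulsion between electron-rich sites. Regained conjugation was taken to offset a little of this. Adding these costs, the forecaster settled on a modest barrier, far below that of the opposite passage, which forced chlorine against the piperidine group.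

A: What did the calculation give for the barrier?

B: Energies are gas-phase electronic energy, counted from the starting form. A barrier of 15.2 kcal/mol is the answer to your question. The path was traced from a single initial conformer. The forecast of 6.5 kcal/mol for the barrier lay 8.7 kcal/mol too low. The end lies 1.4 kcal/mol above the start. The same path gives 13.8 kcal/mol for the reverse step.

A: What stands behind these energies?

B: The potential approximates ωB97M-V in def2-TZVPD.

A: How do the rings lie along the path?

B: At the outset the twist of one ring against the other is about 85°, at the top 2°, at the finish about 85°. The forecast of 72° for the twist at the start was about 13° too narrow. The torsion angle C5-N6-C2-C9 measures 177° at the top. N6-C2 keeps the value 1.42 Å from start to end.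

A: Which contacts mark the top?

B: On the edge where C5 faces C4, the closest contact at the top is H3···H4 at 1.83 Å. At the top, where N1 meets C9, N1···Cl8 is down to 2.82 Å. The angle N6-C2-C4 moves from 120° at the outset to 118° at the top and to 120° at the finish.

A: And the passage on the other side?

B: Only this passage was computed, not the one that brings C5 past C9.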